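`Nc1ncc[cH:8][n:1]1`

An amino group sits on the ring carbon next to N1, and H8 sits on C8, in the step `Nc1ncc[cH:8][n:1]1>>Nc1ncc[c-:8][nH+:1]1`. A hydrogen-nitrogen bond forms and a carbon-hydrogen bond breaks: this step and the other members of its class, steps that start from one molecule, taken from two public data sets and computed anew, share this pattern of bonds. In the steps of one class the same bonds change and the same ones share an atom; the members have at most 9 non-hydrogen atoms. The reactant is a pyrimidine, a six-membered ring of four carbon and two nitrogen atoms, neutral as drawn. The amino-bearing carbon stands between the two ring nitrogens, and N1 is one of them. C8 is the ring neighbour of N1 on its other side, so N1 and C8 share a ring bond. N1 carries no hydrogen in the reactant, while C8 carries H8 and has as its further ring neighbour a carbon bearing a hydrogen of its own. The step carries H8 between two directly bonded atoms: the C8-H8 bond breaks and the N1-H8 bond forms in the same step. The product is an isomer of the reactant, again a single molecule: N1 now bears the former H8 and a formal positive charge, and C8 bears no hydrogen and a formal negative charge, on adjacent ring atoms. Electronic energies in the gas phase, barriers from the minimum at the reactant end of the path; both levels on geometries from B3LYP-D3(BJ)/def2-SVP. This step's barrier reads 88.7 kcal/mol at M06-2X/def2-TZVP and 88.3 kcal/mol at ωB97M-V/def2-TZVP, a move by -0.4 kcal/mol. The class's own record, 223 steps computed alike: a median move of -1.2 kcal/mol, eight of ten from -2.5 kcal/mol to 0.0 kcal/mol: this step lies inside that span. The class moves by -1.2 kcal/mol in the median, by less than its allowance; on a single step the median may help or not; for a next step of this class computed alike, add the class's median to its barrier at M06-2X/def2-TZVP and allow 1.3 kcal/mol either way for the barrier at ωB97M-V/def2-TZVP: it held in eight of ten or more of these steps. With nothing added this step's barriers at M06-2X/def2-TZVP and at ωB97M-V/def2-TZVP lie 0.4 kcal/mol apart; adding the median gives 87.5 kcal/mol and leaves 0.8 kcal/mol: within the allowance; on this step the median added makes the miss larger, not smaller. The 223 steps counted include this step.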